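In the step drawn as `CN(C)CC[N:1](CCC[CH2:9][Br:7])Cc1onc(Cc2c3ccccc3[nH]c2)n1>>n1c(C[N+:1]2([CH2:9]CCC2)CCN(C)C)onc1Cc1c2c([nH]c1)cccc2.[Br-:7]`, N1 is a tertiary amine nitrogen bearing three carbon groups: an ethylene chain carrying a dimethylamino group, a methylene group attached to an oxadiazole ring, and an unbranched chain of four carbons. The oxadiazole ring carries a second methylene group, which is joined to an indole ring. C9 is the terminal carbon of the unbranched chain, a methylene carbon bonded to its chain neighbour, two hydrogens and Br7. Three methylene groups link N1 and C9 within the one molecule. Two bonds change: N1-C9 forms and C9-Br7 breaks. The product contains a ring of five members, four carbons and one nitrogen, and that nitrogen carries a formal positive charge, with bromide as a separate anion. The change drawn is a displacement of bromide by an amine of the same chain, which closes a ring. How long are the two changing bonds at the transition state, and what are their bond orders? On the bromine side, the optimised structures show C9-Br7 measuring 1.95 Å at the start of the path and C9-Br7 measuring 2.54 Å at the saddle point. On the nitrogen side, they show N1-C9 at 2.00 Å in the transition structure and N1-C9 measuring 1.51 Å at the product end of the path. GFN2-xTB yielded the bond orders, of Wiberg's kind. The saddle point carries an N1-C9 bond order of 0.36 at the saddle and a C9-Br7 bond order of 0.52. How high is the barrier to this ring closure, and where does the step end in energy? Counting starts at the path's first minimum, with gas-phase electronic energy, save where noted. The energies and coordinates were produced by OrbMol v2, which is a neural network potential. The computation finds a barrier that comes to 26.9 kcal/mol. For the ring closure as drawn, the computed energies yield a -0.7 kcal/mol reaction energy from one end of the path to the other, with the products still together as an ion pair. The path began from one initial conformer. The potential was built to copy ωB97M-V with def2-TZVPD.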